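`C/C(=C\C#N)CCC/C(C)=C/CC[C:6](C)=[O:5].[IrH+:1]<-1<-2<-3<-45(<-[NH:4](CC[O:7]5)C)<-[cH]5[cH]1[cH-]4[cH]2[cH]53>>C/C(=C\C#N)CCC/C(C)=C/CC[C@@H:6](C)[OH:5].[Ir+:1]<-1<-2<-3<-45(<-[cH]6[cH]4[cH]1[cH-]3[cH]26)[N:4](C)CC[O:7]5`

Walk it from the nitrile end: a cyano group on an alkene carbon, then an alkene carbon carrying a methyl group, a run of methylene groups, a second methyl-bearing alkene, further methylene groups, and finally the methyl ketone with carbonyl carbon C6 and oxygen O5. The other molecule holds the metal, Ir1, which carries hydrogen H1. Next to it sits N4, which bears H4 and a methyl group, and an ethylene bridge ties N4 to O7, which is bonded to Ir1.

The ligands of Ir1 at the start include cyclopentadienyl and an amino alkoxide. An arrow in the drawing marks a ligand atom that lends electrons to the metal, and arrows from neighbouring carbons stand together for one side-on hold. The energies and coordinates were obtained with OrbMol v2, which is a neural network potential. The whole is neutral, as the charges drawn on the metal and on its ring cancel. The step is a transfer of two hydrogens, one from iridium and one from nitrogen, to a carbonyl group. By the drawing, C6-H1 and O5-H4 form while Ir1-H1 and N4-H4 break. This is one step of the cycle, from a complex taken as already formed. At the start and at the end the two drawn molecules make up a single complex.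

In the end drawing, C6 is a stereocentre carrying a methyl group, both alkenes and the nitrile stay in place, and N4 keeps its methyl group and its bridge to O7.

The drawing leaves some things open. Do the two hydrogens travel in step, or does one run ahead? What happens to the carbonyl group? What happens to the ring around Ir1? And what does the whole step cost?

Ir1-H1 moves from 1.59 Å at the start to 2.01 Å at the saddle point, and C6-H1 is 1.20 Å at the saddle point and 1.10 Å at the end. At the start N4-H4 is 1.02 Å, at the saddle point 1.15 Å, and at the end O5-H4 reads 0.97 Å. At the transition state the hydride lies nearer to carbon than to the metal but still bridges both, and the proton is on the move. At the transition state the angle N4-H4-O5 comes to 171°. No length is given for O5-H4 at the transition state, where the method is less certain. At the saddle point O5-C6 comes to 1.34 Å; it is 1.22 Å at the start and 1.42 Å at the end. Ir1-N4 passes from 2.14 Å at the start to 2.08 Å in the transition state and to 1.93 Å at the end. Ir1-O7 moves from 2.05 Å at the start to 1.98 Å at the transition state and to 1.96 Å at the end.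

OrbMol v2 imitates ωB97M-V/def2-TZVPD; a small network trained at that level on similar steps corrected the electronic energies. Electronic energies include no zero-point energy, and a hydrogen moves in this step. Numbers mean gas-phase electronic energy, counted from the first minimum. The step has a barrier of 21.9 kcal/mol. A single conformer and arrangement of the partners was followed, and a lower one is not ruled out. The end lies 5.0 kcal/mol above the start, which leaves a return barrier of 16.9 kcal/mol.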